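Look at what is drawn before anything else. In `[CH2:7]=[CH:1][CH:9]=[CH2:6].FC[CH:5]=[O:2]>>FC[C@@H:5]1[CH2:7][CH:1]=[CH:9][CH2:6][O:2]1` the carbonyl carbon C5 carries a fluoromethyl group, and both ends of the diene, C7 and C6, carry only hydrogens. C7 bonds to C5 and C6 bonds to O2, so a six-membered ring closes. The second member uses `[CH2:6]=[CH:9]/[CH:1]=[CH:7]/C1CC1` as its diene, with a cyclopropyl group in place of one hydrogen on C7. That group stands on an atom that gains a bond, and C5 is the partner at that very bond.

From these structures the forecaster expected cyclopropyl to act as a donor and to make the diene somewhat more reactive. It reasoned that the donor would sit on the carbon that attacks C5 and would give small electronic help there. The forecaster expected a cost at C7 as well, since the group would sit directly on a forming bond. The forecaster judged that this cost would outweigh the help. The forecaster expected the hydrogen member to have the lower barrier, and it guessed a figure for the gap.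

What follows is electronic energy at ωB97M-V/def2-TZVP on geometries from B3LYP-D3(BJ)/def2-SVP in the gas phase, with each barrier counted from the separated molecules, wherever nothing else is named. The blind forecast that the hydrogen member would have the lower barrier holds: the barrier in electronic energy above the separated molecules at ωB97M-V/def2-TZVP//B3LYP-D3(BJ)/def2-SVP in the gas phase for the cyclopropyl member, 23.4 kcal/mol, is higher than that for the hydrogen member, 22.3 kcal/mol. On the size of the gap, the blind forecast of 1.5 kcal/mol for the gap by which the hydrogen member would lie below the other, both barriers taken in electronic energy above the separated molecules at ωB97M-V/def2-TZVP//B3LYP-D3(BJ)/def2-SVP in the gas phase, came out 0.4 kcal/mol too large, which counts as a hit. In the calculation, the barrier in electronic energy above the separated molecules at ωB97M-V/def2-TZVP//B3LYP-D3(BJ)/def2-SVP in the gas phase of the cyclopropyl member lies 1.1 kcal/mol above that of the hydrogen member.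

Now each transition state, one bond at a time. For what follows, the bond orders are of Wiberg's kind, in the IAO basis and the charges are IAO charges, at B3LYP-D3(BJ)/def2-SVP. The group stands on C7. The question at that carbon is the new bond C7-C5, and then the charges on the atoms around the ring. The two members are about the same in the share of its change in bond order that C7-C5 has made, the charge on C6, the charge on C5 and the charge on O2, all at the transition state.

The other new bond, C6-O2, lies at the other end of the diene from the group. C6-O2 stands at 35% of its change in bond order at the transition state of the hydrogen member, and C6-O2 stands at 40% of its change in bond order at the transition state of the cyclopropyl member. Back at the carbon that bears the group, the charge on C7 at the transition state of the cyclopropyl member, -0.13 e, is more positive than that at the transition state of the hydrogen member, -0.29 e. Along the path, the transition state is central in both members.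

Where the step ends, the computed result is that the reaction energy in electronic energy between the separate, relaxed molecules of the two sides at ωB97M-V/def2-TZVP//B3LYP-D3(BJ)/def2-SVP in the gas phase for the hydrogen member, -29.8 kcal/mol, is lower than that for the cyclopropyl member, -28.1 kcal/mol. One more look at the barriers, on the geometry's own footing: the barrier in electronic energy above the separated molecules at B3LYP-D3(BJ)/def2-SVP in the gas phase for the hydrogen member, 16.4 kcal/mol, and that for the cyclopropyl member, 17.4 kcal/mol, are about the same.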